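Take the diene and swap one group: `[CH2:8]=[CH:4]/[CH:7]=[CH:6]/[N+](=O)[O-]` carries a nitro group on C6, and `[CH2:8]=[CH:4]/[CH:7]=[CH:6]/C` carries a methyl group on C6. Everything else stays put. Both dienes meet the same cyclopropyl imide, `O=C1[CH:9]=[CH:3]C(=O)N1C1CC1`. As a bench chemist I start with the drawing. C8-C9 forms and C6-C3 forms, and those two new bonds close a six-membered ring. C4-C7 rises to a double bond, while C8-C4, C7-C6 and C9-C3 each drop to a single bond. The changed group therefore stands directly on an atom that gains a bond. As drawn, the nitro group has a formal plus on nitrogen and a formal minus on one oxygen, and the methyl group has neither.

That swap leaves several questions open. Does the barrier change, and in which direction? Do the two new bonds come along differently? What happens at the reacting carbons, and where does the step end?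

Start with the energy. What follows is electronic energy at ωB97M-V/def2-TZVP on geometries from B3LYP-D3(BJ)/def2-SVP in the gas phase wherever nothing else is named, with each barrier counted from the separated molecules. For this pair, going from the methyl member to the nitro member raises the barrier in electronic energy above the separated molecules at ωB97M-V/def2-TZVP//B3LYP-D3(BJ)/def2-SVP in the gas phase by 2.6 kcal/mol, from 10.4 kcal/mol to 13.0 kcal/mol.

Now to the transition states, both endo, with the reacting atoms in a ring of six. Charges are IAO charges and bond orders are Wiberg bond orders in the IAO basis, at B3LYP-D3(BJ)/def2-SVP. In the calculation, the transition state is early in both members.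

The group stands on C6. The next bond to ask about is C6-C3, and then C8-C9 at the other end of the diene. How far has each one come, and what charge do C6 and C9 carry? The two members are about the same in the share of its change in bond order that C8-C9 has made, the share of its change in bond order that C6-C3 has made, the charge on C6 and the charge on C9, all at the transition state.

Two reacting carbons remain. C3 sits in the imide ring, next to a carbonyl, and it is the atom that C6 bonds to. The charge on C3 at the transition state of the methyl member, -0.20 e, is more negative than that at the transition state of the nitro member, -0.17 e. C8 is the open end of the diene, three bonds away from C6. Here the calculation finds C8 with a charge of -0.24 e at the transition state of the methyl member and C8 with a charge of -0.22 e at the transition state of the nitro member.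

Where does each step end? The products are `O=C1[C@@H]2[C@@H](CC=C[C@@H]2[N+](=O)[O-])C(=O)N1C1CC1` and `C[C@@H]1C=CC[C@@H]2C(=O)N(C3CC3)C(=O)[C@H]12`, each with the new six-membered ring fused to the imide. Comparing the two, the reaction energy in electronic energy between the separate, relaxed molecules of the two sides at ωB97M-V/def2-TZVP//B3LYP-D3(BJ)/def2-SVP in the gas phase for the methyl member, -48.4 kcal/mol, is higher than that for the nitro member, -49.9 kcal/mol.

Back to the two barriers, on the energies of the geometry step: the barrier in electronic energy above the separated molecules at B3LYP-D3(BJ)/def2-SVP in the gas phase for the methyl member, 3.4 kcal/mol, is lower than that for the nitro member, 5.6 kcal/mol.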